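Let us put the step on the board: `O=[C:2]1[CH:6]=[CH:1][C@H:8]1c1cccnc1>>O=[C:2]=[CH:6]/[CH:1]=[CH:8]\c1cccnc1`. The reactant on the left is a four-membered ring with a carbonyl group in it. C8 bears a hydrogen and a pyridine ring, attached meta to the ring nitrogen. Its neighbour across the breaking bond is C2, the carbonyl carbon, whose oxygen stays on it from left to right. C6 and C1 complete the ring, and each carries one hydrogen. They are joined by the double bond of the drawn reactant.

As drawn, from left to right, this step is an electrocyclic ring opening of a cyclobutenone to a vinylketene.

As drawn, C2-C8 breaks. Reading across the arrow, C2-C6 rises to a double bond and C1-C8 rises to a double bond, while C6-C1 drops to a single bond. That leaves us with some open questions. How long is C2-C8 at the transition state? How far has the electron count in each of these bonds moved by then? Where between reactant and product does that point lie? And does charge shift on the two carbons as they part?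

Bond orders are Wiberg bond orders in the IAO basis and charges are IAO charges, at B3LYP-D3(BJ)/def2-SVP. The calculation locates a saddle point with a single imaginary frequency of 629i cm-1. The breaking bond runs from C2-C8 at 1.59 Å at the reactant end of the path to C2-C8 at 2.13 Å at the transition state. The optimised structure there has a C2-C8 bond order of 0.39, and C2-C8 has made 59% of its change in bond order. Around the rest of the ring, we find a C2-C6 bond order of 1.30, a C1-C8 bond order of 1.29 and a C6-C1 bond order of 1.48. As for the position, the saddle point is central, and the path has a single stage.

Now the two carbons that part company. For C2 we have a charge of 0.38 e on C2 at the reactant end of the path, then a charge of 0.41 e on C2 at the transition state. For C8 we have a charge of -0.17 e on C8 at the reactant end of the path, then a charge of -0.22 e on C8 at the transition state.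

How high is the climb to this point, and where does the step end? Here the level is ωB97X-D/def2-TZVP//B3LYP-D3(BJ)/def2-SVP in the gas phase, energies are told in electronic energy and a barrier is measured from the reactant at its lowest located minimum, save where something else is named. The step meets a barrier of 29.2 kcal/mol above the reactant at its lowest located minimum, in electronic energy at ωB97X-D/def2-TZVP//B3LYP-D3(BJ)/def2-SVP in the gas phase. At its far end, with `O=C=C/C=C\c1cccnc1` formed, stands a reaction energy of -5.5 kcal/mol between the reactant and the product, each at its lowest located minimum, in electronic energy at ωB97X-D/def2-TZVP//B3LYP-D3(BJ)/def2-SVP in the gas phase.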